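`FC(F)(F)c1ccc([N:1]=[N+:5]=[N-:9])cc1.C1CC1[CH:8]=[CH2:7]`

Two bonds have to form in this cycloaddition, N1-C7 and N9-C8, and they join the two end nitrogens of the azide unit to the two alkene carbons of the partner. C7-C8 drops to a single bond, and N1-N5 drops to a single bond as well. N9-N5 is drawn double on both sides of the arrow. N1, N5, N9, C8 and C7 end up in a five-membered ring, and N1 keeps its aryl group with the para trifluoromethyl group. Both members share the azide `[N-:9]=[N+:5]=[N:1]c1ccc(C(F)(F)F)cc1`. The alkene partners are `[CH2:7]=[CH:8]C1CC1` and `[CH2:7]=[CH:8]C#N`. C7 is a methylene end in both, and C8 carries a cyclopropyl group in one member and a cyano group in the other. The varied group thus sits directly on an atom that gains a bond, and C8 is itself bonded to C7, the carbon of N1-C7.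

What does this one exchange do to the barrier? How far has each new bond come at the transition state? Where does each member end? What follows is electronic energy at ωB97M-V/def2-TZVP on geometries from B3LYP-D3(BJ)/def2-SVP in the gas phase wherever nothing else is named, with each barrier counted from the separated molecules. In the calculation, from the cyclopropyl member to the cyano member the barrier in electronic energy above the separated molecules at ωB97M-V/def2-TZVP//B3LYP-D3(BJ)/def2-SVP in the gas phase goes down by 1.6 kcal/mol, from 20.3 kcal/mol to 18.7 kcal/mol.

Each member passes through a transition state in which the reacting atoms form a ring of five atoms. For the progress of the bonds, the bond orders are of Wiberg's kind, in the IAO basis, at B3LYP-D3(BJ)/def2-SVP. As for the position on the path, the transition state is early in both members. The varied group stands on C8, and the bond to ask about next is N9-C8, the new bond at that carbon. The two members are about the same in the mean share of their change in bond order that the two forming bonds have made, the share of its change in bond order that N9-C8 has made and the synchronicity, all at the transition state. The other new bond is N1-C7, at the methylene end. The share of its change in bond order that N1-C7 has made at the transition state of the cyano member, 41%, is larger than that at the transition state of the cyclopropyl member, 34%.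

The step ends in the ring compounds `FC(F)(F)c1ccc([N:1]2[CH2:7][C@H:8](C3CC3)[N:9]=[N:5]2)cc1` and `N#C[C@@H:8]1[CH2:7][N:1](c2ccc(C(F)(F)F)cc2)[N:5]=[N:9]1`, each with its group still on C8. Set side by side, the reaction energy in electronic energy between the separate, relaxed molecules of the two sides at ωB97M-V/def2-TZVP//B3LYP-D3(BJ)/def2-SVP in the gas phase for the cyano member, -25.5 kcal/mol, is higher than that for the cyclopropyl member, -31.4 kcal/mol. For the barriers again, the barrier in electronic energy above the separated molecules at B3LYP-D3(BJ)/def2-SVP in the gas phase for the cyclopropyl member, 14.1 kcal/mol, and that for the cyano member, 13.2 kcal/mol, are about the same.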